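`[CH2:7]1[CH2:8][CH2:2][C@H:6]([CH2:4][NH:1]1)[N:5](Cc1ccccc1)c1cc2cc[nH]c2cc1`

A benzyl group and an indolyl group share N5, and N5 sits on C6 of a saturated six-membered ring whose only nitrogen is N1, which carries H1. Here is the molecule: `[CH2:7]1[CH2:8][CH2:2][C@H:6]([CH2:4][NH:1]1)[N:5](Cc1ccccc1)c1cc2cc[nH]c2cc1`. The part that moves is the ring itself, C6-C4-N1-C7-C8-C2, with N5 and its groups attached at C6. No bond forms or breaks: this is a piperidine ring moving out of its chair. The chair is the one in which N5 on C6 is axial and H1 on N1 is equatorial. Whether this chair is the lower of the two was not computed. A chair stands at the start and a twist-boat at the end. The origin of both energies and geometries is OrbMol v2 (a neural network potential).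

Working from the drawing alone, the forecaster took the starting chair to be somewhat strained, with N5 pressing only on the lone pair of N1 and an axial hydrogen on C8. That side of the ring looked open enough for the benzyl and indolyl groups to turn away from it. The forecaster then started from the parent six-membered ring and judged that the ring nitrogen softened the torsions, with fewer eclipsing hydrogens along the carbon-nitrogen stretch. As the ring twisted, N5 was thought to swing towards a pseudo-equatorial direction, shedding its contact and some of the repulsion between the nitrogen lone pairs. H1 might also lean towards N5 in the twisted form and add a little weak stabilisation, while the benzyl and indolyl groups were taken to swing passively, perhaps at a small gear-like cost at the top. The forecast therefore put the barrier slightly below the parent value and the twist-boat a fair way above the start.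

Gas-phase electronic energy is meant, measured from the starting form, except where stated. The calculation finds a barrier of 8.0 kcal/mol in electronic energy. A single initial conformer underlies the barrier. The guess for the barrier in electronic energy, 9.5 kcal/mol, lay 1.5 kcal/mol too high. Adding thermal terms gives a free energy barrier of 8.2 kcal/mol at 298 K (low modes after Grimme). The end lies 3.2 kcal/mol above the start in electronic energy. For end minus start in electronic energy the forecast was 4.2 kcal/mol, 1.0 kcal/mol too high. The potential was built to copy ωB97M-V/def2-TZVPD. In free energy at 298 K, end minus start is 2.9 kcal/mol. The twist-boat then faces a barrier of 4.8 kcal/mol in electronic energy for the way back. The geometry along the path reads as follows. The total pucker of the ring is 0.57 Å in the chair, 0.59 Å at the transition state and 0.79 Å in the twist-boat. In the chair the total of the bond angles around N1 is about 335°, at the transition state 329°, in the twist-boat about 335°. This is the first leg of a ring inversion; the way on to the other chair was not computed.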